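How ready is the alkene of the substrate to take up the cyclopentadiene? That was the first thought on seeing the structures: `Fc1c(c([C@H](C)Oc2ccc(/[CH:9]=[CH:5]/C(=O)O)c(CC3CC3)c2)c(cc1)Cl)Cl.C1[CH:1]=[CH:2][CH:8]=[CH:6]1>>c1c(c(c(c(F)c1)Cl)[C@H](C)Oc1ccc(c(c1)CC1CC1)[C@@H:9]1[C@@H:5](C(=O)O)[C@@H:1]2[CH:2]=[CH:8][C@H:6]1C2)Cl`. The forecaster was given the structures, the bonds that change, the method and what was asked, but no number. As drawn, the step is a Diels-Alder reaction.

Which bonds are involved? In the substrate, C9 and C5 share a double bond. C9 bears the aromatic ring and C5 bears the acid group. The cyclopentadiene is a five-membered ring. Its double bonds are C6-C8 and C2-C1. Between the drawn sides, C9-C6 forms and C5-C1 forms. C9-C5, C6-C8 and C2-C1 each drop to a single bond, and C8-C2 becomes double.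

How high should the barrier be? The forecaster thought the alkene would be only moderately activated. It reasoned that the acid group should lower the acceptor orbital. It expected the alkoxy group para to the alkene to work against this by pushing density through the conjugated system. It argued that the alkene would lose this extended conjugation on reaction. The forecaster assumed that the ortho cyclopropylmethyl group would twist the aryl ring and add cost at C9. The forecaster judged the barrier from these points and named one figure.

What should the two new bonds look like at the saddle point? The forecaster reasoned that the acid group would polarise the alkene and make C9 its electrophilic end. It thought the para alkoxy group would reinforce this polarisation. That should favour C9-C6 over C5-C1. It expected the group near C9 to oppose this and keep the difference small. The forecaster concluded that C9-C6 would be slightly the shorter of the two.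

How high is the climb? The source of coordinates and energies is OrbMol v2, a neural network potential. The potential approximates ωB97M-V with def2-TZVPD. Energies and geometries both carry a correction from a small network trained on like steps at the potential's target DFT level. The measure is gas-phase electronic energy, from the complex of both partners. The climb comes out as an activation barrier of 23.3 kcal/mol. The blind forecast of 21.0 kcal/mol for the barrier came out 2.3 kcal/mol too low. Just one starting conformer and arrangement of the partners was followed.

What does the step yield in energy? The balance of this step shows a reaction energy of -16.4 kcal/mol from the first minimum to the last.

How far have the bonds changed at the saddle point? Wiberg bond orders and charges were computed with GFN2-xTB. The two new bonds show a C9-C6 bond order of 0.33 at the saddle point and a C5-C1 bond order of 0.32. The former double bond of the substrate shows a C9-C5 bond order of 1.41. The ring of the cyclopentadiene shows a C6-C8 bond order of 1.45, a C2-C1 bond order of 1.46 and a C8-C2 bond order of 1.41.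

What are the lengths of the new bonds? The product shows a C9-C6 distance of 1.57 Å at the path's end and C5-C1 measuring 1.57 Å at the product end. The transition state shows C9-C6 of length 2.19 Å. The guess of 2.17 Å for C9-C6 was 0.02 Å too short. For the second new bond, the transition state shows a C5-C1 separation of 2.20 Å in the transition state. The guess of 2.27 Å for C5-C1 ended up 0.07 Å too long. The carbonyl group on the alkene lies away from the diene (exo), and the other approach is not told here.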